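`C[SiH:6](C)[CH2:7][C:5](c1cccc(C#N)c1)=[O:9]`

Note to self, reading the drawing: C7 is a methylene carbon with the silicon Si6 on one side and the carbonyl carbon C5 on the other. Si6 also bears two methyl groups and one hydrogen. C5 bears the doubly bonded oxygen O9 and a benzene ring, and that ring has a cyano group meta to C5. O9 has C5 as its one neighbour. The step as drawn: `C[SiH:6](C)[CH2:7][C:5](c1cccc(C#N)c1)=[O:9]>>C[SiH:6](C)[O:9][C:5](c1cccc(C#N)c1)=[CH2:7]`. As drawn, from left to right, this step is a 1,3-shift of a silyl group from carbon to oxygen.

The reactant, `C[SiH:6](C)[CH2:7][C:5](=[O:9])c1cccc(C#N)c1`, is an alpha-silyl ketone, neutral as drawn, with the silicon on the carbon right beside the carbonyl carbon. Four bonds change, and all four lie among the atoms Si6, C7, C5 and O9. Si6-C7 breaks. Si6-O9 forms. C7-C5 rises to a double bond. C5-O9 drops to a single bond. The bond from C5 to the benzene ring is off the list of changes, and so are the cyano group, the two methyl groups and the hydrogen on Si6.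

The product, `[CH2:7]=[C:5]([O:9][SiH:6](C)C)c1cccc(C#N)c1`, is a silyl enol ether, also neutral as drawn. New in it is the silicon-oxygen bond: O9 now bears both C5 and Si6, and Si6 has O9 as its fourth neighbour in place of C7. C7 is now a terminal methylene end, double-bonded to C5, which still bears the benzene ring.

Both barriers are electronic energies in the gas phase, counted from the reactant at its lowest located minimum, on geometries from B3LYP-D3(BJ)/def2-SVP. The barrier of this step: 33.9 kcal/mol at B3LYP-D3(BJ)/def2-SVP; 32.3 kcal/mol at B3LYP-D3(BJ)/def2-TZVP; the move, -1.6 kcal/mol. That move has a median of -1.6 kcal/mol in its class (118 steps computed alike) and runs from -2.1 kcal/mol to -1.2 kcal/mol in eight of ten: this step lies inside that span. For a next step of this class computed alike: add the class's median to the barrier at B3LYP-D3(BJ)/def2-SVP and allow for 0.5 kcal/mol: in eight of ten or more of these steps the sum lay that near the barrier at B3LYP-D3(BJ)/def2-TZVP. For this step too the sum came within the allowance: 32.3 kcal/mol, 0.0 kcal/mol from its barrier at B3LYP-D3(BJ)/def2-TZVP; taken as it is, the barrier at B3LYP-D3(BJ)/def2-SVP misses that at B3LYP-D3(BJ)/def2-TZVP by 1.6 kcal/mol; this step is one of the 118 steps counted.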